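`CCOC(=O)[C:2]1=[CH:8][C@H:1](C)[N:6]=[N:4][CH2:5]1>>CCOC(=O)[C:2](/[CH:8]=[CH:1]\C)=[CH2:5].[N:6]#[N:4]`

`COC(OC)[C:2]1=[CH:8][C@@H:1](C)[N:6]=[N:4][CH2:5]1>>COC(OC)[C:2](/[CH:8]=[CH:1]\C)=[CH2:5].[N:6]#[N:4]`

As drawn, from left to right, either reaction is a retro-Diels-Alder loss of dinitrogen from a 3,6-dihydropyridazine to a diene.

The ethoxycarbonyl member and the dimethoxymethyl member share their ring and every bond change. Each reactant is a six-membered ring of four carbons and two nitrogens, running C1, N6, N4, C5, C2, C8 and back to C1, with double bonds between N4 and N6 and between C2 and C8. C1 carries a methyl group and one hydrogen, C5 is a methylene carbon, and C8 carries one hydrogen. In both members C1-N6 breaks and C5-N4 breaks, and no new connection arises between atoms that were apart. C1-C8 rises to a double bond, C2-C5 rises to a double bond, C8-C2 drops to a single bond, and N4-N6 rises to a triple bond. The one group that is changed sits on C2, an atom that keeps all its neighbours and stands next to C5, which loses its bond to N4. In the ethoxycarbonyl member this group is an ester, joined to C2 through its carbonyl carbon; in the dimethoxymethyl member it is a carbon bearing two methoxy groups and one hydrogen. The products are dinitrogen, from N4 and N6, and an open-chain diene running C5, C2, C8, C1, with a methylene end at C5, the methyl group on C1, and the varied group on C2.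

Either member's barrier starts from the reactant at its lowest located minimum; one set of geometries, from B3LYP-D3(BJ)/def2-SVP, serves both kinds of energy, and the harmonic frequencies come from there too; which barrier is the lower is said only for gaps over 1.0 kcal/mol; the numbers compared are barriers at B3LYP-D3(BJ)/def2-SVP in the gas phase; the free energies are for 298.15 K, each molecule taken as an ideal gas at 1 atm.

The barriers in electronic energy are 11.9 kcal/mol for the ethoxycarbonyl member and 13.7 kcal/mol for the dimethoxymethyl member: the ethoxycarbonyl member has the lower barrier, by 1.8 kcal/mol.

In free energy the barrier is 10.0 kcal/mol for the ethoxycarbonyl member and 12.0 kcal/mol for the dimethoxymethyl member: the two lie 2.0 kcal/mol apart, and the ethoxycarbonyl member has the lower barrier.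

From electronic energy to free energy the ethoxycarbonyl member's barrier moves by -1.9 kcal/mol and the dimethoxymethyl member's by -1.7 kcal/mol; the dimethoxymethyl member's barrier less the ethoxycarbonyl member's makes a gap of +1.8 kcal/mol before the change and of +2.0 kcal/mol after, a move of 0.2 kcal/mol.

For the 315 pairs counted in this class, which 253 reactions make up, by size, the median move is 1.8 kcal/mol for a barrier and 0.4 kcal/mol for a gap, and eight gaps of ten move by 0.7 kcal/mol or less; where the gap is called in electronic energy, in 144 pairs, the order holds in free energy in 120, turns in none and is too close to call in 24; this pair is one of those counted.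

If a further pair of this class is in question, the gap in free energy is usually found within 0.7 kcal/mol of the gap in electronic energy; a barrier by itself moves by 1.8 kcal/mol in the median, at least twice as far as a gap (0.4 kcal/mol); none of these numbers says how accurate the harmonic treatment is.

This pair's gap moves by 0.2 kcal/mol, within the allowance of 0.7 kcal/mol; the pair's order holds: the ethoxycarbonyl member has the lower barrier in electronic energy and in free energy.

How often such an estimate holds was counted on some computed cases of the class; for further cases it may hold less often.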